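Which bonds change in the step `CC(C)[C:4](=[O:5])[Si:2](C)(C)C>>CC(C)[C:4][O:5][Si:2](C)(C)C`, and what sits at the reacting atoms? C4 is a carbonyl carbon on the left, bearing an isopropyl group beside the silicon, and Si2 carries three methyl groups, which make up the trimethylsilyl group. As drawn, from left to right, this step is a 1,2-shift of silicon from carbon to oxygen in an acylsilane. The molecule on the left, `CC(C)[C:4](=[O:5])[Si:2](C)(C)C`, has Si2 bonded directly to C4, while O5 is bonded to C4 alone, by a double bond. The molecule on the right, `CC(C)[C:4][O:5][Si:2](C)(C)C`, is a carbene: C4 is drawn with two bonds and no hydrogen, one to the isopropyl group and one to O5, and O5 links C4 to Si2. The new bond on the product side is Si2-O5, between the silicon and the atom that was the carbonyl oxygen. Si2-C4 breaks. C4-O5 drops to a single bond.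

The two reaction energies told here are taken between the reactant and the product, each at its lowest located minimum, as the product side's energy less the reactant side's; geometries, harmonic frequencies and energies are all computed at B3LYP-D3(BJ)/def2-SVP in the gas phase; the class is one in which one molecule becomes another; each species counts as an ideal gas at 1 atm, 298.15 K. This step's reaction energy is 30.8 kcal/mol in electronic energy and 29.1 kcal/mol in free energy: a correction of -1.7 kcal/mol. The number of molecules stays the same, so translation and nearly all rotation carry over: the entropy term alone comes to -0.9 kcal/mol; the rest of the correction, -0.8 kcal/mol, is zero-point energy and thermal enthalpy. Leaving the class aside and counting all 14,077 computed steps in which one molecule becomes another, none larger than 26 non-hydrogen atoms, around a median of 0.0 kcal/mol, four in five of the corrections lie from -1.7 kcal/mol to +2.8 kcal/mol; where no class is known, nothing is added to the electronic reaction energy; keep a margin of 2.8 kcal/mol. Set apart as this class, 105 counted steps show a median correction of -0.8 kcal/mol, with -1.5 kcal/mol to -0.1 kcal/mol for four in five; this step's own correction lies under that range. On a further step of the class the estimate of the reaction energy in free energy is its electronic reaction energy less 0.8 kcal/mol, give or take 0.7 kcal/mol (how far that range reaches from its median); such a margin covers the correction alone and says nothing of how accurate either reaction energy is. On this step the coarser rule adds nothing: 30.8 kcal/mol against 29.1 kcal/mol computed, 1.7 kcal/mol apart, inside the coarser rule's margin of 2.8 kcal/mol. By the class's rule the estimate is 30.8 kcal/mol less 0.8 kcal/mol, or 30.0 kcal/mol: a gap of 0.9 kcal/mol to the computed 29.1 kcal/mol, outside that rule's margin of 0.7 kcal/mol; of the two the class's rule lands nearer.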